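The forecaster had the structures, the bonds that change, the level, the medium and the question. It had no number from the calculation. I begin where it began, with the step as drawn: `C/[N+:2]([CH2-:3])=[CH:4]/C.CO[CH:7]=[CH2:9]>>CO[C@@H:7]1[CH2:3][N:2](C)[C@H:4](C)[CH2:9]1`.

The step drawn here, read from left to right, is a 1,3-dipolar cycloaddition of an azomethine ylide to an alkene.

Partner A is `[CH2-:3]/[N+:2](C)=[CH:4]\C`, which bears N2, C3 and C4, and partner B is `[CH2:9]=[CH:7]OC`, which bears C7 and C9.

I read the structures before anything else. N2 carries the formal positive charge and a methyl group. C3 is a methylene end with the formal negative charge. C4 carries a methyl group and is double-bonded to N2. In partner B, C7 bears the methoxy group and C9 is the methylene end. Two bonds form: C4-C9 and C3-C7. N2, C3, C7, C9 and C4 then make a five-membered ring. C4-N2 drops to a single bond. C9-C7 drops to a single bond too.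

Now the forecast, step by step. The forecaster reasoned that both partners were electron-rich. It concluded that neither frontier-orbital pairing would be strongly favourable. That mismatch should push the barrier up. The methyl group on C4 should add a further cost at that end. The forecaster reasoned that the methoxy group would stabilise positive character at C7. It inferred that C9 should engage partner A more readily than C7. It concluded that C4-C9 should be the shorter forming bond and that C3-C7 should be the longer one. The forecaster pictured little pyramidalization at the reacting carbons. Both forming bonds should remain long at the saddle point, so the transition state should lie early.

I turn to the calculated structure and take one bond at a time. I start with C4-C9. The optimised saddle point has C4-C9 measuring 2.36 Å at the transition state. The forecast of 2.25 Å for C4-C9 turned out 0.11 Å too short, which counts as a hit.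

Next I take C3-C7. The same structure has C3-C7 measuring 2.53 Å. The forecast of 2.45 Å for C3-C7 turned out 0.08 Å too short, which counts as a hit.

Side by side, C3-C7 at the transition state, 2.53 Å, is longer than C4-C9, 2.36 Å. For scale, I look at the finished ring, with C4-C9 measuring 1.54 Å at the product end of the path and C3-C7 measuring 1.56 Å.

Lengths alone give me no progress, so I need a second measure. By bond order is meant the Wiberg bond order in the IAO basis, by charge the IAO charge, at B3LYP-D3(BJ)/def2-SVP. The new bonds stand at C4-C9 with a bond order of 0.29 at the transition state and C3-C7 with a bond order of 0.26. On the old side I check three bonds: C4-N2 with a bond order of 1.32, C9-C7 with a bond order of 1.59 and C3-N2 with a bond order of 1.27.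

How far along is that? C4-C9 has covered 28% of the way to its product bond order, and C3-C7 has covered 26% of the way to its product bond order. The two forming bonds have made 27% of their change in bond order on average. The blind forecast that the transition state would be early holds: this is an early transition state. The path runs in one stage.

Energies are next, and I fix the convention before I use any. Energies are given in electronic energy at ωB97M-V/def2-TZVP//B3LYP-D3(BJ)/def2-SVP in the gas phase and a barrier is counted from the complex of the two partners, unless something else is named.

Each partner pays for its shape at the saddle point, and the electronic distortion energy of partner A at B3LYP-D3(BJ)/def2-SVP in the gas phase, 8.9 kcal/mol, is larger than that of partner B, 7.8 kcal/mol. Against that bill stands an electronic interaction energy of -15.3 kcal/mol between the two distorted partners at the transition state at B3LYP-D3(BJ)/def2-SVP in the gas phase.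

Over the whole path, the calculation has a -61.5 kcal/mol reaction energy at ωB97M-V/def2-TZVP//B3LYP-D3(BJ)/def2-SVP in the gas phase, in electronic energy, between the minima at the two ends of the path.

One question remains: how high is the climb? Level after level on the same structures (the saddle point and the minima on both sides, from B3LYP-D3(BJ)/def2-SVP), the barrier in electronic energy above the complex of the two partners in the gas phase reads 5.6 kcal/mol at B3LYP-D3(BJ)/def2-SVP, 4.1 kcal/mol at PBE0-D3(BJ)/def2-SVP, 5.4 kcal/mol at PBE0-D3(BJ)/def2-TZVP, 7.7 kcal/mol at ωB97X-D/6-311+G(d,p) and 7.3 kcal/mol at ωB97M-V/def2-TZVP. The blind forecast of 14.5 kcal/mol for the barrier in electronic energy above the complex of the two partners at ωB97M-V/def2-TZVP//B3LYP-D3(BJ)/def2-SVP in the gas phase turned out 7.2 kcal/mol too high.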